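`FC(F)(F)[C@H:6]([CH2:9][CH:7]=[CH2:2])[CH:3]=[CH2:5]>>FC(F)(F)/[CH:6]=[CH:3]/[CH2:5][CH2:2][CH:7]=[CH2:9]`

`CC(=O)O[C@H:6]([CH2:9][CH:7]=[CH2:2])[CH:3]=[CH2:5]>>CC(=O)O/[CH:6]=[CH:3]/[CH2:5][CH2:2][CH:7]=[CH2:9]`

Taken from left to right as drawn, the one reaction is a Cope rearrangement and so is the other.

A single group separates the two structures: the trifluoromethyl member carries a trifluoromethyl group, bound through its carbon, where the acetoxy member carries an acetoxy group, bound through an oxygen. On the left-hand side of each member stands an open-chain diene with a stereocentre at C6, which bears that group, a hydrogen, a vinyl group ending in the methylene carbon C5, and an allyl group attached through C9 and ending in the methylene carbon C2. The bond changes are the same for both members. C2-C5 forms, joining those two methylene carbons, and C9-C6 breaks. C3-C5 drops to a single bond, as does C2-C7. C6-C3 rises to a double bond, and C7-C9 rises to a double bond. The right-hand side is thus a new open-chain diene, an unbranched chain running C6, C3, C5, C2, C7, C9, with C9 as its methylene end. On the left-hand side the changed group sits on C6, an atom of the bond C9-C6. On the right-hand side it sits on the same atom, now a carbon of the double bond C6-C3.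

A difference of 1.0 kcal/mol or less is too close to call; above that, the lower reaction energy is the more negative or less positive one; the reaction energies compared are electronic ones, for the gas phase; either member's reaction energy is a difference between the reactant and the product, each at its lowest located minimum: right-hand side less left-hand side; reactants and products keep the structures optimised at B3LYP-D3(BJ)/def2-SVP, at whichever level their energy is computed.

The trifluoromethyl member's reaction energy at B3LYP/def2-SVP amounts to -1.0 kcal/mol, the acetoxy member's to -2.6 kcal/mol: a difference of 1.6 kcal/mol, and the acetoxy member lies lower.

At B3LYP-D3(BJ)/def2-SVP the trifluoromethyl member shows a reaction energy of 0.2 kcal/mol, the acetoxy member one of -0.8 kcal/mol; neither is named as the lower, since 1.0 kcal/mol is too close to call.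

The difference, the acetoxy member's reaction energy less the trifluoromethyl member's, is what a formal exchange would cost or give: the acetoxy member's reaction forwards together with the trifluoromethyl member's backwards.

The shifts from B3LYP/def2-SVP to B3LYP-D3(BJ)/def2-SVP are +1.2 kcal/mol (the trifluoromethyl member) and +1.8 kcal/mol (the acetoxy member); the difference was -1.6 kcal/mol and becomes -1.0 kcal/mol: a change of 0.6 kcal/mol.

For 249 pairs from 192 reactions of the class, by size, reaction energies shift by 1.2 kcal/mol in the median and differences change by 0.9 kcal/mol; eight in ten differences change by no more than 1.7 kcal/mol; a lower member can be named at B3LYP/def2-SVP in 201 pairs: at B3LYP-D3(BJ)/def2-SVP the same member is lower in 160, the other in 2, and the call is too close in 39; this pair is part of that count.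

For one more pair from the class, carry the difference at B3LYP/def2-SVP over unchanged; eight times out of ten the difference at B3LYP-D3(BJ)/def2-SVP lies within 1.7 kcal/mol of that; of the 201 ranked pairs the ranking survives in 160; single reaction energies are shifted more, but less than twice as much: 1.2 kcal/mol against 0.9 kcal/mol in the median; the counts compare one setting with the other and give no verdict on either level.

For this pair the rule is off by 0.6 kcal/mol, a miss within the 1.7 kcal/mol that covers eight pairs in ten; the ranking that can be given at B3LYP/def2-SVP, with the acetoxy member lower, is too close to call at B3LYP-D3(BJ)/def2-SVP.

How often such an estimate holds was counted on some computed cases of the class; for further cases it may hold less often.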